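What sits on the reacting atoms of `CC/[CH:6]=[N+:1](/C)[O-:4].C[C:3](CO)=[CH2:7]>>CC[C@H:6]1[N:1](C)[O:4][CH2:7][C@@:3]1(C)CO`? On the left, C6 carries an ethyl group and one hydrogen and is double-bonded to N1. N1 bears a methyl group and the positive charge, and O4 on N1 bears the negative charge. In the alkene, C3 carries a methyl group and a hydroxymethyl group, and C7 is a bare methylene end. The step drawn here, read from left to right, is a 1,3-dipolar cycloaddition of a nitrone to an alkene. The drawing fixes the bonds to ask about: C6-C3 forms and O4-C7 forms, while C6-N1 drops to a single bond and C3-C7 drops to a single bond. The product has a five-membered ring, and C3 ends up bonded to four carbons. The saddle point between the two sides has the endo shape, with methyl as the reference group.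

What could be foreseen before any number? The forecaster reasoned that neither partner was activated. It reasoned that the alkene carried only a methyl and a hydroxymethyl, and that the nitrone had alkyl groups only. The forecaster expected the new bond between two substituted carbons to cost some energy. It thought a contact from the hydroxyl to the nitrone oxygen would offset only a part of that cost. The forecaster reasoned that two pi bonds would turn into two sigma bonds in a new ring. It expected the reaction to release energy on that account. It thought the lost delocalization of the nitrone and the adjacent stereocentres would trim that gain.

One saddle point can carry several numbers. Which one is meant here? The convention comes first: what follows is electronic energy at ωB97M-V/def2-TZVP on geometries from B3LYP-D3(BJ)/def2-SVP in the gas phase, with each barrier counted from the separated molecules, wherever nothing else is named. How high is the saddle point on that scale? The calculation arrives at a barrier that comes to 21.6 kcal/mol in electronic energy above the separated molecules at ωB97M-V/def2-TZVP//B3LYP-D3(BJ)/def2-SVP in the gas phase. The blind forecast of 15.0 kcal/mol for the barrier in electronic energy above the separated molecules at ωB97M-V/def2-TZVP//B3LYP-D3(BJ)/def2-SVP in the gas phase lies 6.6 kcal/mol under the calculated value.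

Does that value stay put when the same geometries go to other levels? The barrier in electronic energy above the separated molecules in the gas phase, always with the saddle point and the minima on both sides as optimised at B3LYP-D3(BJ)/def2-SVP, comes to 15.2 kcal/mol at B3LYP-D3(BJ)/def2-SVP, 21.8 kcal/mol at B3LYP-D3(BJ)/def2-TZVP, 14.4 kcal/mol at PBE0-D3(BJ)/def2-SVP, 17.6 kcal/mol at ωB97X-D/def2-SVP and 21.6 kcal/mol at ωB97M-V/def2-TZVP. What does a change of basis alone do? Set against B3LYP-D3(BJ)/def2-SVP, B3LYP-D3(BJ)/def2-TZVP//B3LYP-D3(BJ)/def2-SVP raises the barrier, counted from the separated molecules, by 6.6 kcal/mol; both barriers are in electronic energy in the gas phase. And with the basis kept and the functional changed? Set against B3LYP-D3(BJ)/def2-SVP, PBE0-D3(BJ)/def2-SVP//B3LYP-D3(BJ)/def2-SVP moves the barrier, counted from the separated molecules, by 0.8 kcal/mol: the two values count as about the same; both barriers are in electronic energy in the gas phase. A third comparison remains to be checked. Set against B3LYP-D3(BJ)/def2-SVP, ωB97X-D/def2-SVP//B3LYP-D3(BJ)/def2-SVP raises the barrier, counted from the separated molecules, by 2.4 kcal/mol; both barriers are in electronic energy in the gas phase.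

Where does the step lead? The path closes with a reaction energy that comes to -21.8 kcal/mol in electronic energy between the minima at the two ends of the path at ωB97M-V/def2-TZVP//B3LYP-D3(BJ)/def2-SVP in the gas phase. The same two ends carry a reaction energy that comes to -15.1 kcal/mol in electronic energy between the minima at the two ends of the path at B3LYP-D3(BJ)/def2-SVP in the gas phase. The whole step brings a reaction energy that comes to -32.2 kcal/mol in electronic energy between the separate, relaxed molecules of the two sides at ωB97M-V/def2-TZVP//B3LYP-D3(BJ)/def2-SVP in the gas phase. The blind forecast of -31.0 kcal/mol for the reaction energy in electronic energy between the separate, relaxed molecules of the two sides at ωB97M-V/def2-TZVP//B3LYP-D3(BJ)/def2-SVP in the gas phase lies 1.2 kcal/mol over the calculated value and counts as a hit.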